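A: Start with what is drawn. The reactant is `[H]/[N:7]=[N:4]/[C:6](=[O:2])/C(N)=N\[H]`. C6 is a carbonyl carbon: it carries O2 by a double bond, the amidine carbon with its amino and imino groups, and N4. N4 is doubly bonded to N7, and N7 bears one hydrogen.

B: And the product?

A: `[H]/N=C(/N)[c:6]1[n:4][nH:7][o:2]1`, a ring made of C6, O2, N7 and N4, with the amidine group still on C6 and the hydrogen still on N7. With labels the step is `[H]/N=C(/N)[C:6](=[O:2])/[N:4]=[N:7]/[H]>>[H]/N=C(/N)[c:6]1[o:2][nH:7][n:4]1`.

B: So which bonds are touched?

A: One bond is new: N7-O2 forms. No bond is cut. As drawn, N7-N4 drops to a single bond, N4-C6 rises to a double bond, and C6-O2 drops to a single bond. The reacting atoms form a ring of four atoms at the transition state.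

B: What would somebody say who had only these drawings?

A: The forecaster reasoned that the closed ring should be much less stable than the open chain. From that it reasoned that the transition state should look like the ring, with N7 already close to O2. The forecaster pictured no intermediate and no second event, so it expected one continuous passage. For the height, the forecaster argued that the small ring would be costly. It thought that the lone pairs on N7 and O2 would repel each other, and that the conjugation of the open chain would be given up. The amidine group was thought to help at C6, but the forecaster judged that this help could not offset the cost.

B: Then follow the path. Under which conventions?

A: For the energies, barriers are counted from the minimum at the reactant end of the path; unless something else is named they are given in electronic energy, in the gas phase, at B3LYP-D3(BJ)/def2-SVP. For the bonds, by bond order is meant the Wiberg bond order in the IAO basis.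

B: Where do N7 and O2 stand near the start of the bond changes?

A: The calculation finds that 6% into the stretch of the path in which the bonds change, the electronic energy at B3LYP-D3(BJ)/def2-SVP in the gas phase stands at 27.3 kcal/mol above the minimum at the reactant end of the path; N7-O2 is 2.14 Å long (bond order 0.10).

B: Now look at the same contact close to the top.

A: 51% into that stretch the energy stands at 56.0 kcal/mol; N7-O2 is 1.91 Å long (bond order 0.56).

B: Where exactly is the saddle point?

A: In the calculation, the transition state comes at 53% of the stretch of the path in which the bonds change. As for the new bond itself, N7-O2 is half changed at 46% of that stretch.

B: How high is the top?

A: The path's own level has a barrier of 56.0 kcal/mol in electronic energy above the minimum at the reactant end of the path at B3LYP-D3(BJ)/def2-SVP in the gas phase. A single-point energy on the same geometries yields a barrier of 57.4 kcal/mol in electronic energy above the minimum at the reactant end of the path at ωB97M-V/def2-TZVP//B3LYP-D3(BJ)/def2-SVP in the gas phase.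

B: Now the forecast, item by item. The height?

A: On the height: the blind forecast of 52.0 kcal/mol for the barrier in electronic energy above the minimum at the reactant end of the path at B3LYP-D3(BJ)/def2-SVP in the gas phase was 4.0 kcal/mol too low.

B: The place of the transition state?

A: The blind forecast that the transition state would be late holds: judged by how far the bond changes have come, the transition state is late.

B: And the course of the path?

A: Regarding its course, the forecast that the path would run in one stage holds: the path has a single stage.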